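The bonds to be made and broken are read from the reaction `[H]/N=C\[NH:9][CH2:1][NH:3][C:6]#N>>[NH:3]=[CH2:1].[H]/N=C\[NH:9][C:6]#N`. In this step, as in every member of its class, a carbon-nitrogen bond forms, two carbon-nitrogen bonds break and a carbon-nitrogen single bond becomes a double bond; the members are steps that start from one molecule, all from a public data set and recomputed here. Of a structure only the changing bonds, and which of them have an atom in common, decide on membership; 10 non-hydrogen atoms is the largest member's size. N9-C6 forms, N3-C6 and C1-N9 break, and C1-N3 rises to a double bond. The reactant is an open chain in which a methylene carbon, C1, links two nitrogen atoms, N9 and N3. N9 carries one hydrogen and the carbon of an imine unit, and with that unit it makes up a formamidine fragment whose terminal nitrogen bears a hydrogen. N3 carries one hydrogen and the cyano group, whose carbon is C6; this end of the chain is a cyanamide. C6 is joined to N3 by a single bond and to the cyano nitrogen by a triple bond. In the reactant, N9 and C6 stand apart, linked through C1 and N3. At the saddle point the reacting atoms C1, N3, C6 and N9 form a ring of four atoms. Two molecules come out of the step. The new N9-C6 bond puts the cyano group on N9, which now bears the imine carbon, a hydrogen and C6, in a cyano-substituted formamidine. C1 and N3 are now methanimine, with two hydrogens on C1 and one on N3. On geometries from B3LYP-D3(BJ)/def2-SVP throughout: electronic energies in the gas phase, with barriers from the minimum at the reactant end of the path. This step's barrier is 79.0 kcal/mol at B3LYP/def2-SVP and 78.2 kcal/mol at B3LYP-D3(BJ)/def2-SVP: it moves by -0.8 kcal/mol. Its class, 162 steps computed alike, has a median of -0.7 kcal/mol for that change, with eight of ten from -1.6 kcal/mol to +0.2 kcal/mol: this step lies inside that span. The class moves by -0.7 kcal/mol in the median, by less than its allowance; on a single step the median may help or not; for a next step computed alike expect the barrier at B3LYP-D3(BJ)/def2-SVP within 0.9 kcal/mol of its barrier at B3LYP/def2-SVP plus the class's median: in the class itself that held for eight of ten or more of the steps. If nothing is added, this step's barrier at B3LYP/def2-SVP is 0.8 kcal/mol off the one at B3LYP-D3(BJ)/def2-SVP; adding the median gives 78.3 kcal/mol and leaves 0.1 kcal/mol: within the allowance. The 162 steps counted include this step.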